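`C/[CH:2]=[N+:1](/C)[O-:6].CO[C:3](C)=[CH2:8]>>CO[C@:3]1(C)[O:6][N:1](C)[C@H:2](C)[CH2:8]1`

`C/[CH:2]=[N+:1](/C)[O-:6].C[C:3](C(F)(F)F)=[CH2:8]>>C[C@H:2]1[N:1](C)[O:6][C@@:3](C)(C(F)(F)F)[CH2:8]1`

Each of the two reactions drawn here, read from left to right, is a 1,3-dipolar cycloaddition of a nitrone to an alkene.

The nitrone is the same in the methoxy member and the trifluoromethyl member: a chain of C2, N1 and O6, with a methyl group and a hydrogen on C2 and a further methyl group on N1. C2-N1 is drawn as a double bond, N1 carries the formal plus charge and O6 the formal minus charge. The alkene in each member has a bare methylene end, C8, double-bonded to C3, and C3 carries a methyl group. Two bonds form in both reactions: C2-C8 and O6-C3. No bond breaks as drawn. C2-N1 drops to a single bond, and C8-C3 drops to a single bond. The formal charges on N1 and O6 are gone in the drawn products. The one group that changes is the other substituent on C3: a methoxy group, attached through its oxygen, in the methoxy member, and a trifluoromethyl group, attached through its carbon, in the trifluoromethyl member. It sits directly on C3, an atom that takes on a new bond. Each product is a saturated ring of five atoms, running O6, N1, C2, C8, C3 and back to O6, with the changed group and the methyl group both on C3.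

A gap is called only where it is larger than 1.0 kcal/mol; the numbers compared are electronic energies at B3LYP-D3(BJ)/def2-SVP; either member's barrier starts from the separated molecules; the geometries come from the gas phase for both media.

In the gas phase one finds a barrier of 10.3 kcal/mol for the methoxy member and of 7.9 kcal/mol for the trifluoromethyl member; the gap is 2.4 kcal/mol, and the lower barrier is the trifluoromethyl member's.

In a conductor-like polarizable continuum model of acetonitrile the calculation gives 14.1 kcal/mol for the methoxy member and 10.2 kcal/mol for the trifluoromethyl member; the gap is 3.9 kcal/mol, and the lower barrier is the trifluoromethyl member's.

The methoxy member's barrier moves by +3.8 kcal/mol from the gas phase to the conductor-like model of acetonitrile, the trifluoromethyl member's by +2.3 kcal/mol; with its sign, as the trifluoromethyl member's barrier less the methoxy member's, the gap reads -2.4 kcal/mol and then -3.9 kcal/mol: a move of 1.5 kcal/mol.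

With 348 pairs of 443 reactions of this class counted, barriers move by 3.1 kcal/mol in the median, gaps by 0.5 kcal/mol, each taken without its sign; in eight of ten pairs the gap moves by 1.0 kcal/mol at most; of the 252 pairs with a called gap in the gas phase the order is the same in the conductor-like model of acetonitrile for 222, the other way round for 2 and too close to call for 28; this pair is one of those counted.

Should a further pair of this class come up, the gap in the gas phase carries over to the conductor-like model of acetonitrile as it is, within 1.0 kcal/mol in eight cases of ten; a barrier by itself moves by 3.1 kcal/mol in the median, at least twice as far as a gap (0.5 kcal/mol); none of these numbers says how accurate the continuum model is.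

Here the gap moves by 1.5 kcal/mol, which is beyond the allowance of 1.0 kcal/mol; the order of the two holds, with the trifluoromethyl member the lower in the gas phase as in the conductor-like model of acetonitrile.

How often such an estimate holds was counted on some computed cases of the class; for further cases it may hold less often.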